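The reactant `O=[C:4]1[CH2:8]/[C:2](=C\OC(F)(F)F)[O:6]1` is a four-membered lactone ring. Its ring oxygen O6 is bonded to the carbonyl carbon C4 on one side and to C2 on the other, and the methylene carbon C8 links C4 to C2. C2 also carries an exocyclic double bond to a carbon that bears a trifluoromethoxy group. In the labelled reaction `O=[C:4]1[CH2:8]/[C:2](=C\OC(F)(F)F)[O:6]1>>O=[C:4]=[O:6].FC(F)(F)OC=[C:2]=[CH2:8]` C8-C4 breaks and O6-C2 breaks. C4-O6 rises to a double bond, which gives carbon dioxide. C8-C2 rises to a double bond, and the other fragment is the allene `[CH2:8]=[C:2]=COC(F)(F)F`, with C2 as its central carbon.

The forecaster reasoned that opening the small ring and making carbon dioxide should release energy. It reasoned that the cumulated double bonds and the lost conjugation of the enol lactone would take some of this back, so that the reaction should be clearly but not dramatically exothermic. For the barrier, the forecaster pictured positive character growing on C2 as the bond to oxygen stretches. It mistakenly thought that the exocyclic alkene would spread this charge and that a lone pair on the trifluoromethoxy oxygen could add to the effect, but C2 is itself an alkene carbon, and the orbital that empties there lies at right angles to the π bond. On the forecaster's premise, the barrier should lie noticeably below that of a simple alkyl lactone of the same ring size.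

A convention comes before any energy: what follows is electronic energy at ωB97M-V/def2-TZVP on geometries from B3LYP-D3(BJ)/def2-SVP in the gas phase wherever nothing else is named, with each barrier counted from the reactant at its lowest located minimum. For the cleavage of the ring the calculation finds a barrier in electronic energy above the reactant at its lowest located minimum at ωB97M-V/def2-TZVP//B3LYP-D3(BJ)/def2-SVP in the gas phase that comes to 56.0 kcal/mol. The blind forecast of 32.0 kcal/mol for the barrier in electronic energy above the reactant at its lowest located minimum at ωB97M-V/def2-TZVP//B3LYP-D3(BJ)/def2-SVP in the gas phase came out 24.0 kcal/mol too low. On the balance between the two sides, the blind forecast of -12.0 kcal/mol for the reaction energy in electronic energy between the separate, relaxed molecules of the two sides at ωB97M-V/def2-TZVP//B3LYP-D3(BJ)/def2-SVP in the gas phase came out 12.9 kcal/mol too low.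

The same saddle point can be quoted in other kinds of energy. With vibrations included, going from electronic energy to electronic energy with zero-point energy at B3LYP-D3(BJ)/def2-SVP in the gas phase lowers the barrier, counted from the reactant at its lowest located minimum, by 3.0 kcal/mol. One step on, going from electronic energy to enthalpy at B3LYP-D3(BJ)/def2-SVP in the gas phase lowers the barrier, counted from the reactant at its lowest located minimum, by 2.5 kcal/mol. The free energy of activation is the difference in free energy between the saddle point and the reactant, with the thermal and entropic terms of both included. In that kind the computed value is a barrier in free energy (harmonic, 1 atm) above the reactant at its lowest located minimum at ωB97M-V/def2-TZVP//B3LYP-D3(BJ)/def2-SVP in the gas phase that comes to 52.5 kcal/mol. Treating the low modes after Grimme leads to a barrier in free energy (low modes after Grimme, 1 atm) above the reactant at its lowest located minimum at ωB97M-V/def2-TZVP//B3LYP-D3(BJ)/def2-SVP in the gas phase that comes to 52.6 kcal/mol. With the harmonic treatment and the other standard state, the result is a barrier in free energy (harmonic, 1 M) above the reactant at its lowest located minimum at ωB97M-V/def2-TZVP//B3LYP-D3(BJ)/def2-SVP in the gas phase that comes to 52.5 kcal/mol.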